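What barriers do the four ring-forming paths open to a dipole and an alkene have, and what goes along with them?

All four paths start from the same two molecules, the dipole `C/[CH:5]=[N+:9](/C)[O-:2]` and the alkene `CO/[CH:6]=[CH:4]/C#N`. In the dipole, C5 carries a methyl group and is double-bonded to N9. N9 carries another methyl group and the formal positive charge, and O2 carries the formal negative charge. In the alkene, C6 carries the methoxy group and C4 carries the cyano group. Every path joins the two ends of the dipole, C5 and O2, to the two alkene carbons. Two bonds form and a five-membered ring closes, made up of C5, N9, O2, C4 and C6. C5-N9 drops to a single bond, and C4-C6 drops to a single bond.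

The fork lies in how the ends pair up. In the carbon pairing, the cyano-bearing carbon ends up at carbon, as in `C/[CH:5]=[N+:9](/C)[O-:2].CO/[CH:6]=[CH:4]/C#N>>CO[C@H:6]1[O:2][N:9](C)[C@H:5](C)[C@@H:4]1C#N`: C5-C4 and O2-C6 form. In the oxygen pairing, the cyano-bearing carbon ends up at oxygen, as in `C/[CH:5]=[N+:9](/C)[O-:2].CO/[CH:6]=[CH:4]/C#N>>CO[C@@H:6]1[C@@H:5](C)[N:9](C)[O:2][C@H:4]1C#N`: C5-C6 and O2-C4 form. Each pairing comes in an exo and an endo form, named with the cyano group as the reference group. The carbon pairing ends in `CO[C@H]1ON(C)[C@H](C)[C@@H]1C#N` (exo) and `CO[C@H]1ON(C)[C@@H](C)[C@@H]1C#N` (endo), the oxygen pairing in `CO[C@H]1[C@H](C#N)ON(C)[C@@H]1C` (exo) and `CO[C@H]1[C@H](C#N)ON(C)[C@H]1C` (endo). Two questions are open. How far have the new bonds come at each transition state, and how high does each barrier stand?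

By bond order is meant the Wiberg bond order in the IAO basis, at B3LYP-D3(BJ)/def2-SVP. In the carbon pairing, the exo form reaches a saddle point with 2.26 Å for C5-C4 and 1.96 Å for O2-C6 at the transition state of the exo cyano-bearing carbon at carbon path, and on average the two forming bonds stand at 40% of their change in bond order. The endo form has 2.19 Å for C5-C4 and 1.99 Å for O2-C6 at the transition state of the endo cyano-bearing carbon at carbon path, and on average the two forming bonds stand at 39% of their change in bond order. Turning to the oxygen pairing, the exo form has 2.01 Å for C5-C6 and 2.21 Å for O2-C4 at the transition state of the exo cyano-bearing carbon at oxygen path, and on average the two forming bonds stand at 42% of their change in bond order. The endo form has 2.02 Å for C5-C6 and 2.11 Å for O2-C4 at the transition state of the endo cyano-bearing carbon at oxygen path, and on average the two forming bonds stand at 45% of their change in bond order.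

Now the heights of these four saddle points. Unless the sentence names something else, read every energy as electronic energy at ωB97M-V/def2-TZVP on geometries from B3LYP-D3(BJ)/def2-SVP in the gas phase and every barrier as measured from the separated molecules. The calculation sets the paths out in rising order of the barrier in electronic energy above the separated molecules at ωB97M-V/def2-TZVP//B3LYP-D3(BJ)/def2-SVP in the gas phase: the endo cyano-bearing carbon at carbon path, 9.3 kcal/mol; the exo cyano-bearing carbon at carbon path, 11.6 kcal/mol; the exo cyano-bearing carbon at oxygen path, 19.2 kcal/mol; the endo cyano-bearing carbon at oxygen path, 23.4 kcal/mol. The four paths span a range of 14.1 kcal/mol between the lowest and the highest value of the barrier in electronic energy above the separated molecules at ωB97M-V/def2-TZVP//B3LYP-D3(BJ)/def2-SVP in the gas phase in the series.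

Within the carbon pairing, the barrier in electronic energy above the separated molecules at ωB97M-V/def2-TZVP//B3LYP-D3(BJ)/def2-SVP in the gas phase of the endo cyano-bearing carbon at carbon path lies 2.3 kcal/mol below that of the exo cyano-bearing carbon at carbon path. For that pair, the endo cyano-bearing carbon at carbon path is favoured over the exo cyano-bearing carbon at carbon path, of the paths computed. Against the exo form at oxygen, the barrier in electronic energy above the separated molecules at ωB97M-V/def2-TZVP//B3LYP-D3(BJ)/def2-SVP in the gas phase of the endo cyano-bearing carbon at carbon path lies 9.9 kcal/mol below that of the exo cyano-bearing carbon at oxygen path. Against the endo form at oxygen, the barrier in electronic energy above the separated molecules at ωB97M-V/def2-TZVP//B3LYP-D3(BJ)/def2-SVP in the gas phase of the endo cyano-bearing carbon at carbon path lies 14.1 kcal/mol below that of the endo cyano-bearing carbon at oxygen path.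

What sets the four transition states apart? One question is how evenly the two new bonds are forming. The carbon pairing shows a synchronicity of 0.98 at the transition state of the endo cyano-bearing carbon at carbon path and a synchronicity of 0.93 at the transition state of the exo cyano-bearing carbon at carbon path. The oxygen pairing shows a synchronicity of 0.76 at the transition state of the exo cyano-bearing carbon at oxygen path and a synchronicity of 0.80 at the transition state of the endo cyano-bearing carbon at oxygen path. Bond by bond, O2-C6 and C5-C4 are about equally far along at the transition state of the endo cyano-bearing carbon at carbon path. In the oxygen pairing, at the transition state of the exo cyano-bearing carbon at oxygen path, C5-C6 is further along than O2-C4, and at the transition state of the endo cyano-bearing carbon at oxygen path, O2-C4 is less advanced than C5-C6.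

Where along its path does each saddle point lie? In the carbon pairing, the transition state of the endo cyano-bearing carbon at carbon path is early, and the transition state of the exo cyano-bearing carbon at carbon path is central. In the oxygen pairing, the transition state of the exo cyano-bearing carbon at oxygen path is central, and the transition state of the endo cyano-bearing carbon at oxygen path is central.

Now the four rings themselves. In the calculation they stand in rising order of the reaction energy in electronic energy between the separate, relaxed molecules of the two sides at ωB97M-V/def2-TZVP//B3LYP-D3(BJ)/def2-SVP in the gas phase: the endo cyano-bearing carbon at carbon path, -33.4 kcal/mol; the exo cyano-bearing carbon at carbon path, -32.0 kcal/mol; the exo cyano-bearing carbon at oxygen path, -23.8 kcal/mol; the endo cyano-bearing carbon at oxygen path, -21.2 kcal/mol. Does the reaction energy go along with the barrier here?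

Among the four paths, the reaction energy between the separate, relaxed molecules of the two sides rises with the barrier in electronic energy above the separated molecules at ωB97M-V/def2-TZVP//B3LYP-D3(BJ)/def2-SVP in the gas phase.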